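`C/[N+:7]([CH2-:4])=[CH:3]\[C:6](C)=O.FC(F)(F)C[C:5]#[CH:9]`

Notes to self on this one, starting from the drawing. The first molecule is a chain of three atoms. C4 is a methylene end with a formal minus charge. N7 in the middle has a formal plus charge and a methyl group. C3 is joined to N7 by a double bond and carries one hydrogen and an acetyl group, whose carbonyl carbon is C6. The second molecule is a terminal alkyne. C9 at its end carries a hydrogen, and C5 carries a methylene group that leads on to a trifluoromethyl group.

Here is the step as drawn: `C/[N+:7]([CH2-:4])=[CH:3]\[C:6](C)=O.FC(F)(F)C[C:5]#[CH:9]>>C[N:7]1[CH2:4][CH:9]=[C:5](CC(F)(F)F)[C@H:3]1[C:6](C)=O`

As drawn, from left to right, this step is a 1,3-dipolar cycloaddition of an azomethine ylide to an alkyne.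

Two bonds form, C3-C5 and C4-C9. A ring of five atoms closes in the product: N7, C4, C9, C5 and C3. C5-C9 is drawn triple on the left and double on the right, C3-N7 goes from double to single, and neither formal charge remains on the right. The acetyl group stays on C3, the methyl group on N7 and the fluorinated chain on C5.

The saddle point of this step and the minima on both sides were optimised at B3LYP-D3(BJ)/def2-SVP, and every other level in these notes is a single point on those geometries. The transition state has the s-cis shape: the oxygen of the carbonyl group on C3 lies on the same side of its bond to C3 as the double bond between C3 and N7.

What does going to M06-2X/6-31G(d) do to the barrier of this step? What does going to M06-2X/def2-TZVP do? How high is the barrier at each level? And what difference does the starting point make, the separated molecules or the complex of the two?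

Convention for the rest: what follows is electronic energy at B3LYP-D3(BJ)/def2-SVP in the gas phase, with each barrier counted from the separated molecules, wherever nothing else is named.

The shifts come now, one basis set after the other. From B3LYP-D3(BJ)/def2-SVP to M06-2X/6-31G(d)//B3LYP-D3(BJ)/def2-SVP the barrier, counted from the separated molecules, moves by 0.9 kcal/mol: the two values count as about the same; both barriers are in electronic energy in the gas phase. For the second single-point level, from B3LYP-D3(BJ)/def2-SVP to M06-2X/def2-TZVP//B3LYP-D3(BJ)/def2-SVP the barrier, counted from the separated molecules, rises by 3.8 kcal/mol; both barriers are in electronic energy in the gas phase.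

Now the barriers themselves, in the same order of levels, with the geometry's own level in front. Level after level on the same structures (the saddle point and the minima on both sides, from B3LYP-D3(BJ)/def2-SVP), the barrier in electronic energy above the separated molecules in the gas phase reads 0.4 kcal/mol at B3LYP-D3(BJ)/def2-SVP, 1.3 kcal/mol at M06-2X/6-31G(d) and 4.2 kcal/mol at M06-2X/def2-TZVP.

All of those start from the separated molecules. A second starting point is the complex of the two partners. This step has a barrier that comes to 10.6 kcal/mol above the complex of the two partners, in electronic energy at B3LYP-D3(BJ)/def2-SVP in the gas phase. The next level in the same order gives it a barrier that comes to 9.7 kcal/mol above the complex of the two partners, in electronic energy at M06-2X/6-31G(d)//B3LYP-D3(BJ)/def2-SVP in the gas phase. Now the gap between the two starting points. Counted from the complex of the two partners the barrier in electronic energy at B3LYP-D3(BJ)/def2-SVP in the gas phase is 10.2 kcal/mol higher than counted from the separated molecules. The depth of the complex is no sharp number here: in a double-zeta basis close partners borrow each other's basis functions, and that lowers both the complex and the transition state by a few kcal/mol against the separated molecules.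

The other end of the step remains, the product against the two starting molecules.

The step has a -74.7 kcal/mol reaction energy between the separate, relaxed molecules of the two sides, in electronic energy at B3LYP-D3(BJ)/def2-SVP in the gas phase. The next level gives it a -80.5 kcal/mol reaction energy between the separate, relaxed molecules of the two sides, in electronic energy at M06-2X/6-31G(d)//B3LYP-D3(BJ)/def2-SVP in the gas phase. The last level gives it a -71.4 kcal/mol reaction energy between the separate, relaxed molecules of the two sides, in electronic energy at M06-2X/def2-TZVP//B3LYP-D3(BJ)/def2-SVP in the gas phase.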